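Notes to self, starting with what sits where on the reacting atoms. In the alkyne `CC[C:8]#[C:5]C(=O)OC`, C8 carries an ethyl group and C5 carries a methyl ester, with the carbonyl carbon of the ester bonded straight to C5. The two alkyne carbons therefore bear different groups. The partner `[CH2:2]=[N+:6]=[N-:1]` has two hydrogens on its carbon end, C2, and those are its only substituents. N6 stands in the middle with a formal plus charge, and N1 stands at the other end with a formal minus charge and carries no substituent. The whole step as drawn is `[CH2:2]=[N+:6]=[N-:1].CC[C:8]#[C:5]C(=O)OC>>CC[C:8]1=[C:5](C(=O)OC)[CH2:2][N:6]=[N:1]1`. As drawn, from left to right, this step is a 1,3-dipolar cycloaddition of a diazo compound to an alkyne.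

Now the bonds, one at a time. C2, the carbon end of the diazo compound, attaches to C5, the carbon with the ester: C2-C5 is a new bond. N1, the end nitrogen, attaches to C8, the carbon with the ethyl group: N1-C8 is a new bond. Those are the two bonds that form. C2-N6, drawn double in the diazo compound, drops to a single bond. C5-C8, drawn triple in the alkyne, drops to a double bond. N6-N1 is drawn as a double bond on both sides of the arrow. The formal charges on N6 and N1 are gone in the drawn product.

Reading round the ring of `CC[C:8]1=[C:5](C(=O)OC)[CH2:2][N:6]=[N:1]1`, I go from C8 to C5, on to C2, N6 and N1, and back to C8: five atoms, with a double bond between C8 and C5 and another between N6 and N1. C2 is now a ring methylene, keeps both its hydrogens, and has C5 and N6 as its neighbours in the ring. The ester group stays on C5, right next to C2. The ethyl group stays on C8, right next to N1. No hydrogen moves anywhere in this step, and the ethyl and ester groups keep all their own bonds. At the saddle point the reacting atoms C2, C5, C8, N1 and N6 form a ring of five atoms.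

Energies are electronic, at B3LYP-D3(BJ)/def2-SVP in the gas phase, counted from the complex of the two partners; how far a bond has come means the share made of its change in Wiberg bond order between the path's two ends. The barrier comes to 16.4 kcal/mol, the reaction energy to -53.5 kcal/mol. The saddle point in numbers: C2-C5 2.26 Å (bond order 0.28) and N1-C8 2.44 Å (bond order 0.21). 23%: so far, on the mean, the two forming bonds have come at the saddle point; over 249 steps of the class, computed alike, the median is 26%, and the middle eight tenths run from 23% to 30%: this step lies at the lower edge of that span, within a point of its end. These steps split at their median reaction energy, -44.3 kcal/mol: the more downhill half has its saddle points at a median of 25%, the other half at 28%: in this class the bonds have come less far at the saddle points of the more downhill steps; this step is of the more downhill half. Its class beside two others computed alike, in the order of their median reaction energies; each gives that median and the median of how far the bonds have come at the saddle points: this step's class, 249 steps: -44.3 kcal/mol, 26%; a Chapman rearrangement, 126 steps: -18.7 kcal/mol, 46%; a 1,3-silyl shift of an allylsilane, 146 steps: +4.1 kcal/mol, 51%. On a next step of this step's class allow for 4 points to either side of the class's median: eight of ten or more of its steps lie within that; less far the more downhill that next step is.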